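`CN(C)/[CH:6]=[CH:2]/[CH:1]=[CH2:4].CO/[CH:7]=[CH:9]/C#N`

C4-C9 and C6-C7 are the two new bonds in `CN(C)/[CH:6]=[CH:2]/[CH:1]=[CH2:4].CO/[CH:7]=[CH:9]/C#N>>CO[C@H:7]1[C@H:6](N(C)C)[CH:2]=[CH:1][CH2:4][C@@H:9]1C#N`. As drawn, from left to right, this step is a Diels-Alder reaction. Partner A is `[CH2:4]=[CH:1]/[CH:2]=[CH:6]/N(C)C`, which bears C1, C2, C4 and C6, and partner B is `CO/[CH:7]=[CH:9]/C#N`, which bears C7 and C9. Beside the new bonds, C2-C6, C4-C1 and C9-C7 each drop to a single bond, and C1-C2 rises to a double bond. The six carbons named here end up in one ring.

Now the groups on those carbons. C6 carries the dimethylamino group, C7 the methoxy group and C9 the cyano group, while C4 is a methylene end and C1 and C2 carry only hydrogen. So C6-C7 joins two carbons that each bear a group, and C4-C9 joins the methylene end to the carbon with the cyano group.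

How close do these carbons get at the transition state? Which of the two new bonds has come further there? Which partner hands electrons to which? What does it take to bend each partner into shape, how high is the barrier, and where does the step end?

The calculated transition state is endo, with the cyano group as the reference, and its reacting atoms form a ring of six. The optimised structure has C4-C9 at 2.06 Å and C6-C7 at 2.26 Å at the transition state. For scale, the finished ring has C4-C9 at 1.54 Å at the product end of the path and C6-C7 at 1.57 Å. Bond orders are Wiberg bond orders in the IAO basis and charges are IAO charges, at B3LYP-D3(BJ)/def2-SVP. C4-C9 has made 49% of its change in bond order at the transition state, and C6-C7 has made 37% of its change in bond order. The calculation assigns a synchronicity of 0.86 at the transition state, and the path runs in one stage. Where does that leave this structure between reactants and product? The transition state is central.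

Now the flow of electrons. Partner A has given up 0.14 e of charge at the transition state, and partner B has taken up 0.14 e of charge at the transition state. Between the frontier orbitals of the two partners, the gap from the HOMO of partner B to the LUMO of partner A at B3LYP-D3(BJ)/def2-SVP, 6.8 eV, is larger than the gap from the HOMO of partner A to the LUMO of partner B at B3LYP-D3(BJ)/def2-SVP, 4.0 eV.

Now the energies. What follows is electronic energy at ωB97M-V/def2-TZVP on geometries from B3LYP-D3(BJ)/def2-SVP in the gas phase, with each barrier counted from the separated molecules, wherever nothing else is named. The calculation puts the climb at a barrier of 29.5 kcal/mol above the separated molecules, in electronic energy at ωB97M-V/def2-TZVP//B3LYP-D3(BJ)/def2-SVP in the gas phase. The bending question comes next. The 25.2 kcal/mol of electronic energy to distort partner A, the 18.4 kcal/mol of electronic energy to distort partner B and the electronic interaction energy of -20.3 kcal/mol between them add up to the barrier of 23.3 kcal/mol in electronic energy above the separated molecules at B3LYP-D3(BJ)/def2-SVP in the gas phase. The step ends with a reaction energy of -32.7 kcal/mol between the separate, relaxed molecules of the two sides, in electronic energy at ωB97M-V/def2-TZVP//B3LYP-D3(BJ)/def2-SVP in the gas phase.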